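Groups first. In `CO/[CH:3]=[CH:7]/[CH:1]=[CH2:9]` the methoxy group sits on C3, and C9 at the other end of the diene is a methylene end. In `O=C1C=C(F)C(=O)[CH:5]=[CH:8]1` C5 and C8 are joined by a ring double bond, each of the two carbons stands next to a carbonyl group, and the fluorine sits on the other ring double bond. Whole step as drawn: `CO/[CH:3]=[CH:7]/[CH:1]=[CH2:9].O=C1C=C(F)C(=O)[CH:5]=[CH:8]1>>CO[C@H:3]1[CH:7]=[CH:1][CH2:9][C@@H:5]2C(=O)C(F)=CC(=O)[C@H:8]12`. As drawn, from left to right, this step is a Diels-Alder reaction. C9-C5 forms and C3-C8 forms, which closes a new ring of six atoms. C5-C8 drops to a single bond, C9-C1 drops to a single bond, C7-C3 drops to a single bond, and C1-C7 rises to a double bond. The transition state on this path is exo.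

The forecaster thought the diene electron-rich, with the methoxy group donating into its conjugated system. The forecaster judged the dienophile strongly electron-poor, with both reacting carbons next to carbonyl groups and the fluorine withdrawing through the ring. That match of partners should lower the barrier. For the reaction energy, two pi bonds going over into two new single bonds should be strongly downhill. The dienophile should pay some of that back, since its reacting double bond would lose conjugation with the two carbonyl groups. The new fused ring should cost something too.

Now, how high is the climb? Unless the sentence names something else, read every energy as electronic energy at ωB97M-V/def2-TZVP on geometries from B3LYP-D3(BJ)/def2-SVP in the gas phase and every barrier as measured from the separated molecules. The calculation gives a barrier of 15.0 kcal/mol at ωB97M-V/def2-TZVP//B3LYP-D3(BJ)/def2-SVP in the gas phase, in electronic energy, above the separated molecules. The blind forecast of 14.0 kcal/mol for the barrier in electronic energy above the separated molecules at ωB97M-V/def2-TZVP//B3LYP-D3(BJ)/def2-SVP in the gas phase was 1.0 kcal/mol too low, which counts as a hit.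

Next, the same structures at other levels. On the geometries optimised at B3LYP-D3(BJ)/def2-SVP, the saddle point's and those of the minima on both sides, the barrier in electronic energy above the separated molecules in the gas phase comes to 7.7 kcal/mol at B3LYP-D3(BJ)/def2-SVP, 11.7 kcal/mol at M06-2X/6-311+G(d,p), 8.8 kcal/mol at PBE0-D3(BJ)/def2-TZVP and 15.0 kcal/mol at ωB97M-V/def2-TZVP. One difference is worth keeping in these notes. Set against B3LYP-D3(BJ)/def2-SVP, M06-2X/6-311+G(d,p)//B3LYP-D3(BJ)/def2-SVP raises the barrier, counted from the separated molecules, by 4.0 kcal/mol; both barriers are in electronic energy in the gas phase.

Then come the swaps of medium, two continuum models in each of two solvents. Starting with one solvent, at B3LYP-D3(BJ)/def2-SVP, in electronic energy, a conductor-like polarizable continuum model of toluene in place of the gas phase moves the barrier, counted from the separated molecules, by 0.6 kcal/mol: the two values count as about the same. With the other model for that solvent, at B3LYP-D3(BJ)/def2-SVP, in electronic energy, the SMD (solvation model based on density) continuum model of toluene in place of the gas phase moves the barrier, counted from the separated molecules, by 0.4 kcal/mol: the two values count as about the same. Turning to the second solvent, at B3LYP-D3(BJ)/def2-SVP, in electronic energy, a conductor-like polarizable continuum model of acetonitrile in place of the gas phase lowers the barrier, counted from the separated molecules, by 1.3 kcal/mol. For its other model, at B3LYP-D3(BJ)/def2-SVP, in electronic energy, the SMD (solvation model based on density) continuum model of acetonitrile in place of the gas phase moves the barrier, counted from the separated molecules, by 0.8 kcal/mol: the two values count as about the same.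

Finally, where the step leads. The path spans a reaction energy of -27.8 kcal/mol at B3LYP-D3(BJ)/def2-SVP in the gas phase, in electronic energy, between the minima at the two ends of the path. It also spans a reaction energy of -34.6 kcal/mol at ωB97M-V/def2-TZVP//B3LYP-D3(BJ)/def2-SVP in the gas phase, in electronic energy, between the minima at the two ends of the path. The two sides show a reaction energy of -40.2 kcal/mol at ωB97M-V/def2-TZVP//B3LYP-D3(BJ)/def2-SVP in the gas phase, in electronic energy, between the separate, relaxed molecules of the two sides. The blind forecast of -30.0 kcal/mol for the reaction energy in electronic energy between the separate, relaxed molecules of the two sides at ωB97M-V/def2-TZVP//B3LYP-D3(BJ)/def2-SVP in the gas phase was 10.2 kcal/mol too high.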